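Drawn reaction: `CC(C)C[C:8](=[CH2:7])[N-:1][N+:9]#[C:3]C>>CC(C)C[C:8]1=[N:1][N:9]=[C:3](C)[CH2:7]1`. A methyl group sits on C3, and C3 is triply bonded to N9. An isobutyl group sits on C8, and C8 carries the terminal methylene carbon C7 through a double bond. N1 stands next to C8 and is drawn with the negative formal charge; its neighbour N9 carries the positive one. The reactant is an open chain, neutral overall, with C3 and C7 as the two carbons that end the reacting stretch of atoms. Note to self: in this step the chain closes on itself. C3-C7 forms, joining those two carbons. C8-C7 drops to a single bond, N1-C8 rises to a double bond, and C3-N9 goes from a triple to a double bond. The formal charges on N1 and N9 are gone in the product. C3 now bears its methyl group, a double bond to N9 and the new bond to C7, and C7 is a methylene group between C3 and C8. The new ring has five atoms, two of them neighbouring nitrogens. We have computed 36 reactions of this reaction's class ourselves and counted them into a card (the numbers of one class's reactions, counted together); as drawn, each of them is a 1,5-electrocyclisation of an N-vinyl nitrile imine; these reactions all start from an N-vinyl nitrile imine with methyl on the nitrile carbon and a group on the vinyl carbon that bears nitrogen. Energies are electronic energies at ωB97M-V/def2-TZVP//B3LYP-D3(BJ)/def2-SVP in the gas phase; a barrier counts from the minimum at the reactant end of the path. Eight of ten barriers of the card lie between 12.4 kcal/mol and 15.4 kcal/mol; the median is 14.4 kcal/mol. With each member left out in turn, the median of the others misses its barrier by 0.9 kcal/mol on the mean and comes within two kcal/mol for 86% of them. Without this reaction in the count the card's median, its estimate, is 14.3 kcal/mol. This reaction's calculated barrier is 14.5 kcal/mol. Among the card's barriers this one lies inside the span that holds eight of ten. By 0.2 kcal/mol the estimate is too low: a miss smaller than the card's mean error, 0.9 kcal/mol. At the saddle point, C3-C7 measures 2.40 Å to 2.48 Å in eight of ten of the card's reactions, 2.42 Å by the card's estimate and 2.40 Å in the calculation.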